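`C[C:6](=[CH2:7])[CH2:4][C:8](C)(NO)[CH3:5]`

What sits at the reacting atoms? C8 bears a hydroxyamino group and a methyl group besides the methyl carbon C5 and the methylene carbon C4. C4 links C8 to C6, and C6 bears a methyl group besides its double bond to the methylene end C7. The whole reaction as drawn is `C[C:6](=[CH2:7])[CH2:4][C:8](C)(NO)[CH3:5]>>C[C:6]([CH3:7])=[CH2:4].C[C:8](NO)=[CH2:5]`.

What changes in this step is this: a carbon-hydrogen bond forms, a carbon-carbon bond breaks, a carbon-hydrogen bond breaks, two carbon-carbon single bonds become double bonds and a carbon-carbon double bond becomes a single bond; the class of this step holds steps that start from one molecule, taken from two public data sets and computed anew, that share one pattern of such changes with it. Membership goes by the changing bonds and by which of them share an atom, not by what else the molecule bears; the largest member has 10 non-hydrogen atoms.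

What is the reactant? It is one open-chain molecule that carries an alkene and a hydroxylamine nitrogen.

Which bonds change between which atoms? H5 passes from C5 to C7: C5-H5 breaks and C7-H5 forms. C8-C4 breaks, and one molecule becomes two. At the saddle point the reacting atoms C4, C5, C6, C7, C8 and H5 form a ring of six atoms.

What is new in the products? C7 is now a methyl group on C6, C7-C6 drops to a single bond, and C6-C4 rises to a double bond, which gives isobutene with C4 as its methylene end. C8-C5 rises to a double bond, which gives a propene with the hydroxyamino group on C8 and C5 as its methylene end.

On geometries from B3LYP-D3(BJ)/def2-SVP throughout: electronic energies in the gas phase, with barriers from the minimum at the reactant end of the path. Between M06-2X/def2-TZVP and ωB97M-V/def2-TZVP this step's barrier moves by +1.4 kcal/mol: from 60.6 kcal/mol to 62.0 kcal/mol. Among the 50 steps of its class computed alike the median move is +1.3 kcal/mol; between -0.1 kcal/mol and +2.0 kcal/mol lie eight of ten: this step lies inside that span. A median move of +1.3 kcal/mol is less than the scatter around it: the allowance counts for more than the median; what carries over to a next step computed alike is the barrier at M06-2X/def2-TZVP plus the class's median, with an allowance of 1.4 kcal/mol, as an estimate of the barrier at ωB97M-V/def2-TZVP: eight of ten or more of the counted steps lay inside. This step's own barriers, 60.6 kcal/mol at M06-2X/def2-TZVP and 62.0 kcal/mol at ωB97M-V/def2-TZVP, differ by 1.4 kcal/mol; the sum with the median, 61.9 kcal/mol, is 0.1 kcal/mol off, within the allowance. This step is itself among the 50 steps counted.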